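`CC(C)[C:9]#[N+:1][C-:4](C)[CH:8]=[C:3](C)[CH3:7]>>CC(C)/[CH:9]=[N:1]/[C:4](C)=[CH:8]\[C:3](C)=[CH2:7]`

`C[C:3]([CH3:7])=[CH:8][C-:4](C)[N+:1]#[C:9]c1ccoc1>>C[C:3](=[CH2:7])/[CH:8]=[C:4](C)\[N:1]=[CH:9]\c1ccoc1`

Each of the two reactions drawn here, read from left to right, is a [1,6] shift of hydrogen from a methyl group, cis to the dipole on the far carbon of the vinyl group, to the nitrile carbon of a C-vinyl nitrile ylide, giving a 2-azatriene.

The single change between the two structures is the group on C9: an isopropyl group in the isopropyl member, a 3-furyl group in the 3-furyl member. The 3-furyl group is a five-membered ring holding one oxygen atom, bonded to C9 through a ring carbon. The rest of the two reactants is the same. N1 carries the positive charge and is triply bonded to C9; C4 carries the negative charge and bears a methyl group and the vinyl carbon C8. C8 is double-bonded to C3, and C3 bears a methyl group and the methyl carbon C7. In both reactions H7 moves from C7 to C9: the H7-C7 bond breaks and the H7-C9 bond forms. C7-C3 rises to a double bond, C8-C4 rises to a double bond, and C3-C8 drops to a single bond. C9 receives the hydrogen, so the changed group stands directly on an atom that gains a bond. In each product C9 carries the former H7 and its group and is double-bonded to N1, and the chain runs from N1 through C4, C8 and C3 to a methylene end at C7. Each product is a neutral azatriene.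

Both kinds of energy rest on the geometries computed at B3LYP-D3(BJ)/def2-SVP, and the harmonic frequencies are computed there too; all barriers here come from one level, B3LYP-D3(BJ)/def2-SVP, in the gas phase; at 1.0 kcal/mol or less a gap counts as too close to call; for either member a barrier is the height above the reactant at its lowest located minimum; for the free energies every molecule counts as an ideal gas at 1 atm and 298.15 K. In electronic energy one finds a barrier of 10.8 kcal/mol for the isopropyl member and of 11.9 kcal/mol for the 3-furyl member: the isopropyl member has the lower barrier, by 1.1 kcal/mol. In free energy the barrier is 9.7 kcal/mol for the isopropyl member and 10.5 kcal/mol for the 3-furyl member; with 0.8 kcal/mol between the two, the barriers are too close to call. The barriers move by -1.1 kcal/mol for the isopropyl member and by -1.4 kcal/mol for the 3-furyl member between electronic energy and free energy; the gap, the 3-furyl member's barrier less the isopropyl member's, goes from +1.1 kcal/mol to +0.8 kcal/mol: a move of 0.3 kcal/mol. Taking the counted pairs of the class together, 123 pairs of 113 reactions, the median size of a barrier's move is 0.7 kcal/mol, that of a gap's move 0.3 kcal/mol; 0.8 kcal/mol or less is the move of eight gaps in ten; taken over the 40 pairs whose gap is called in electronic energy: the same order in free energy in 30, the other order in none, too close to call in 10; this pair is one of those counted. As for a further pair of this class, what the gap is in electronic energy serves as the estimate in free energy, and eight of ten stay within 0.8 kcal/mol of that; against a gap's 0.3 kcal/mol, a barrier's own median move is 0.7 kcal/mol: twice as much or more; these numbers leave aside how near the harmonic treatment comes to the truth. With 0.3 kcal/mol, the move of this pair's gap lies within the allowance of 0.8 kcal/mol; the isopropyl member has the lower barrier in electronic energy; in free energy the two are too close to call.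

How often such an estimate holds was counted on some computed cases of the class; for further cases it may hold less often.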